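`[N-:8]=[N+:4]=[O:2].CCC/[CH:7]=[CH:5]/C>>CCC[C@@H:7]1[N:8]=[N:4][O:2][C@H:5]1C`

`[N-:8]=[N+:4]=[O:2].C/[CH:5]=[CH:7]/CC#N>>C[C@@H:5]1[O:2][N:4]=[N:8][C@H:7]1CC#N`

The two reactions drawn here belong to one class: read from left to right, each is a 1,3-dipolar cycloaddition of nitrous oxide to an alkene.

The single change: the group on C7 is propyl in the propyl member and cyanomethyl in the cyanomethyl member, and every other atom is drawn alike. Worth keeping: that group sits directly on a reacting atom, C7, which gains a bond. The propyl group is a straight chain of three carbons, and the cyanomethyl group is a methylene carrying a cyano group. C5 holds a methyl group in both members. Nitrous oxide is a three-atom chain, N8, N4, O2, with formal negative charge on N8 and formal positive charge on N4. In the alkene, C5 and C7 share the double bond. In both members O2-C5 forms and N8-C7 forms. No bond breaks as drawn: C5-C7 drops to a single bond, and O2-N4 drops to a single bond. Each product is a five-membered ring of O2, N4, N8, C7 and C5, with N4 and N8 joined by a double bond.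

A barrier means, for both members, the height above the separated molecules; gaps of 1.0 kcal/mol or less are left uncalled; one set of geometries, from the gas phase, serves both media; the numbers compared are electronic energies at B3LYP-D3(BJ)/def2-SVP.

The barriers in the gas phase are 22.7 kcal/mol for the propyl member and 23.8 kcal/mol for the cyanomethyl member; the gap is 1.1 kcal/mol, and the lower barrier is the propyl member's.

In a conductor-like polarizable continuum model of acetonitrile the calculation gives 22.4 kcal/mol for the propyl member and 23.6 kcal/mol for the cyanomethyl member; between the two lies a gap of 1.2 kcal/mol, the propyl member being the lower.

The barriers move by -0.3 kcal/mol for the propyl member and by -0.2 kcal/mol for the cyanomethyl member between the gas phase and the conductor-like model of acetonitrile; the cyanomethyl member's barrier less the propyl member's makes a gap of +1.1 kcal/mol before the change and of +1.2 kcal/mol after, a move of 0.1 kcal/mol.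

Taking the counted pairs of the class together, 214 pairs of 201 reactions, by size, the median move is 0.4 kcal/mol for a barrier and 0.5 kcal/mol for a gap, and eight gaps of ten move by 1.0 kcal/mol or less; of the 120 pairs whose gap is called in the gas phase, the order in the conductor-like model of acetonitrile is the same in 108, the reverse in none and too close to call in 12; this pair is one of those counted.

For a further pair of this class, the estimate of the gap in the conductor-like model of acetonitrile is the gap in the gas phase, to within 1.0 kcal/mol in eight cases of ten; a single barrier moves no further here than a gap: 0.4 kcal/mol in the median against 0.5 kcal/mol; the 1.0 kcal/mol comes from the spread of the gaps' moves and says nothing of the error of the continuum model.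

This pair's own move of the gap, 0.1 kcal/mol, lies within the 1.0 kcal/mol that covers eight cases of ten; the propyl member has the lower barrier in the gas phase and in the conductor-like model of acetonitrile alike: the order holds.

How often such an estimate holds was counted on some computed cases of the class; for further cases it may hold less often.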